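The one bond that has to be made in `CCOC(=O)/[C:3]([CH:6]=[CH2:8])=[CH:9]/[CH:7]=[C:1]=O>>CCOC(=O)[C:3]1=[CH:6][CH2:8][C:1](=O)[CH:7]=[CH:9]1` is C1-C8, and no bond breaks outright. The other five changes are shifts of order along the chain: C7-C9 rises to a double bond, C3-C6 rises to a double bond, C1-C7 drops to a single bond, C9-C3 drops to a single bond and C6-C8 drops to a single bond.

The step drawn here, read from left to right, is a six-electron ring closure of a dienylketene to a cyclohexa-2,4-dienone.

In the reactant, C1 is the ketene carbon, doubly bonded to C7 and to an oxygen. C8 is the methylene end of the vinyl group on C3, and C3 also carries the ethyl ester group. The chain from C1 through C7, C9, C3 and C6 ends at C8, so joining its two ends closes a ring. The drawn product has a six-membered ring bearing the ester group and a ketone. How far has the new bond come at the saddle point? Where do the five order changes stand at that point? Does electron density pass between the two ends of the chain? How high is the climb, and where does the step end?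

The bond orders are of Wiberg's kind, in the IAO basis and the charges are IAO charges, at B3LYP-D3(BJ)/def2-SVP. The optimised saddle point has C1-C8 at 2.22 Å at the transition state, set against C1-C8 at 1.53 Å at the product end of the path. The new bond stands at a C1-C8 bond order of 0.27 at the transition state, and C1-C8 has covered 26% of the way to its product bond order. Along the chain, the saddle point shows a C1-C7 bond order of 1.43, a C6-C8 bond order of 1.63 and a C9-C3 bond order of 1.47. The two remaining bonds of the chain stand at a C7-C9 bond order of 1.32 and a C3-C6 bond order of 1.20. The transition state is early, and the path has a single stage.

As for the two ends of the chain, the calculation places 0.46 e on C1 at the reactant end of the path and then 0.41 e on C1 at the transition state. The other end carries -0.29 e on C8 at the reactant end of the path and then -0.33 e on C8 at the transition state.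

Now the climb to this point. Unless something else is named, an energy here is an electronic energy at PBE0-D3(BJ)/def2-TZVP on geometries from B3LYP-D3(BJ)/def2-SVP in the gas phase, and a barrier is counted from the minimum at the reactant end of the path. For this ring closure the calculation gives a barrier of 5.0 kcal/mol in electronic energy above the minimum at the reactant end of the path at PBE0-D3(BJ)/def2-TZVP//B3LYP-D3(BJ)/def2-SVP in the gas phase. Does the surrounding medium change that climb? Going from the gas phase to a conductor-like polarizable continuum model of acetonitrile at B3LYP-D3(BJ)/def2-SVP, in electronic energy, moves the barrier, counted from the minimum at the reactant end of the path, by 0.3 kcal/mol, which counts as about the same. Going from the gas phase to a conductor-like polarizable continuum model of toluene at B3LYP-D3(BJ)/def2-SVP, in electronic energy, moves the barrier, counted from the minimum at the reactant end of the path, by 0.1 kcal/mol, which counts as about the same. The end of the step lies at a -30.1 kcal/mol reaction energy in electronic energy between the minima at the two ends of the path at PBE0-D3(BJ)/def2-TZVP//B3LYP-D3(BJ)/def2-SVP in the gas phase.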